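`Br[C:9]#[N+:1][O-:3].CN(C)[C:8]#[N:6]`

Bromine sits directly on C9, the carbon end of the nitrile oxide, and a dimethylamino group sits directly on C8, the carbon of the nitrile: `Br[C:9]#[N+:1][O-:3].CN(C)[C:8]#[N:6]>>CN(C)[c:8]1[o:3][n:1][c:9](Br)[n:6]1`. As drawn, from left to right, this step is a 1,3-dipolar cycloaddition of a nitrile oxide to a nitrile.

Take the nitrile oxide, `[O-:3][N+:1]#[C:9]Br`, by itself. Three of its atoms react: C9 is joined by a triple bond to N1, and N1 is joined by a single bond to O3. N1 bears a formal plus charge and O3 a formal minus charge, so the molecule is neutral overall. The bromine on C9 is the one substituent.

The nitrile, `CN(C)[C:8]#[N:6]`, brings two reacting atoms. C8 is joined by a triple bond to N6, and N6 carries nothing else. On its other side C8 holds the nitrogen of the dimethylamino group, and that nitrogen bears two methyl groups. This nitrogen takes part in none of the bond changes, and the same goes for the bromine on C9.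

Now the bonds. Two bonds form between the molecules. C9-N6 forms, joining the carbon that bears bromine to the nitrile nitrogen. O3-C8 forms, joining the oxygen to the carbon that bears the dimethylamino group. No bond breaks as drawn: C9 stays joined to N1, N1 to O3, and C8 to N6. Reading the product ring with alternating bonds, the triple bond C9-N1 drops to a double bond, and the triple bond N6-C8 drops to a double bond.

The product, `CN(C)[c:8]1[n:6][c:9](Br)[n:1][o:3]1`, has one new ring, running through O3, N1, C9, N6 and C8. C9 now bears bromine, N1 and N6; C8 now bears O3, N6 and the dimethylamino group; the formal charges on N1 and O3 are gone.

Counted from the separated molecules; in this class two molecules meet at the saddle point; all at B3LYP-D3(BJ)/def2-SVP, geometries and harmonic frequencies too, as ideal gases at 298.15 K and 1 atm each. Added here are the changes in zero-point energy and thermal enthalpy and the entropy term, which is minus the temperature times the change in entropy. The barrier goes from 7.5 kcal/mol in electronic energy to 20.1 kcal/mol in free energy: by +12.6 kcal/mol. The entropy term alone comes to +12.9 kcal/mol: at the saddle point two molecules move as one unit, and free motion has turned into vibration. Four in five of 56 counted reactions of the class show a correction from +11.7 kcal/mol to +13.6 kcal/mol, median +12.7 kcal/mol; here it lies inside that range. For a further reaction of the class: its electronic barrier plus 12.7 kcal/mol, margin 1.0 kcal/mol: enough in at least four of five counted reactions. This reaction's own sum, 20.2 kcal/mol, misses the computed 20.1 kcal/mol by 0.1 kcal/mol: inside the margin.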